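`O=[C:6](O)[NH:9]/[CH:5]=[N:2]/O`

The bond to be made is C6-N2 and the bond to be broken is N9-C6 in `O=[C:6](O)[NH:9]/[CH:5]=[N:2]/O>>[H]/[N:9]=[CH:5]/[N:2](O)[C:6](=O)O`. In this step a carbon-nitrogen bond forms, a carbon-nitrogen bond breaks, a carbon-nitrogen single bond becomes a double bond and a carbon-nitrogen double bond becomes a single bond; the steps of its class, steps that start from one molecule, taken from a public data set and computed anew, all share this pattern of bonds between the same elements. The sorting looks at the changing bonds and at which of them share an atom, at nothing beyond in the molecule; the members hold up to 9 non-hydrogen atoms.

What is the reactant? It is an open chain that runs from C6 through N9 and C5 to N2. C6 carries a carbonyl oxygen and a hydroxyl group, and a single bond joins it to N9. N9 bears one hydrogen and is joined to C5 by a single bond. C5 bears one hydrogen and is joined to N2 by a double bond. N2 carries a hydroxyl group.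

Which atoms are to be joined? They are C6 and N2, and in the chain N9 and C5 stand between them.

What has to change along the chain? N9-C6 breaks and C6-N2 forms in the same step. N9-C5 rises to a double bond and C5-N2 drops to a single bond.

What do the reacting atoms form at the saddle point? There C6, N9, C5 and N2 form a ring of four atoms.

What is new in the product? N2 now bears the carboxyl group of C6 beside its hydroxyl group and C5. N9 now ends the chain, with its one hydrogen.

In this class one molecule passes through the saddle point; its barriers here are measured from the minimum at the reactant end of the path, at B3LYP-D3(BJ)/def2-SVP, gas phase, on that level's own geometries and harmonic frequencies. At absolute zero the vibrations still hold energy, the zero-point energy; its change up to the saddle point corrects the electronic barrier. With zero-point energy the barrier of this step reads 48.0 kcal/mol, in electronic energy 49.9 kcal/mol: they differ by the correction, -1.9 kcal/mol. 76 steps of the class are counted: their median correction is -2.2 kcal/mol, and four of five run from -3.1 kcal/mol to -1.5 kcal/mol; this step's correction lies inside that range. For a further step of the class: its electronic barrier less 2.2 kcal/mol, margin 0.9 kcal/mol: enough in at least four of five counted steps. On this step the rule predicts 47.7 kcal/mol, the calculation finds 48.0 kcal/mol, 0.3 kcal/mol away, inside the margin.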